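Let us put the two structures side by side, `O1[C@H]2[C@@H]1[C@H:9]1[O:4][C@@H:7]21` on the left and `[C-:9]1=[O+:4][CH2:7][C@H]2O[C@@H]12` on the right, and begin where the forecaster began. On seeing them, the forecaster thought of a carbon-carbon cleavage that makes a divalent carbon in one motion. It reasoned that such a step should demand a great deal of energy. The forecaster argued that the lone pair on O4 would lean into the empty orbital at C9, and that this donation should bring the price down somewhat. The forecaster also expected some relief from opening the small fused rings into a five-membered ring. The forecaster assumed that the product would lie above the reactant in energy, and it inferred from this that the transition state should be late. The forecaster pictured C9-C7 as largely gone at that point, and it expected H9 to have stretched away from C9 on its way across to C7.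

Now we read what the drawing alone tells us. With labels the reaction is `O1[C@@H]2[C@H]1[C@@H:7]1[O:4][C@H:9]21>>O1[C@@H]2[C@H]1[CH2:7][O+:4]=[C-:9]2`. C7, O4 and C9 make up one of the two epoxide rings, and C9 carries H9. On the product side C7 carries the former H9 and keeps O4, while C9 keeps only O4 and its other ring carbon. C7-H9 forms. C9-H9 breaks. C9-C7 breaks. The reacting atoms C7, H9 and C9 form a ring of three atoms at the transition state. The other epoxide is drawn the same on both sides.

We turn to the geometry and take the migrating hydrogen as our starting question. The optimised structures show a C9-H9 distance of 1.09 Å at the reactant end of the path, and then a C9-H9 distance of 1.40 Å at the transition state. Concerning this bond to hydrogen, the forecast of 1.40 Å for C9-H9 came out exactly right, which counts as a hit. On the receiving side we find a C7-H9 distance of 1.30 Å.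

What about the ring bond that opens? In the calculation there is a C9-C7 distance of 1.46 Å at the reactant end of the path, and the saddle point has a C9-C7 distance of 1.77 Å at the transition state. The forecast of 1.95 Å for C9-C7 came out 0.18 Å too long.

Next we ask what moves along the reaction coordinate. The saddle point carries a single imaginary frequency of 1183i cm-1. Within that mode, of the stretching of the three forming and breaking bonds in the imaginary mode, C9-H9 makes up 61%, and of the stretching of the three forming and breaking bonds in the imaginary mode, C9-C7 makes up 2%.

How far along are the bonds? A convention is needed here: bond orders are Wiberg bond orders in the IAO basis and charges are IAO charges, at B3LYP-D3(BJ)/def2-SVP. By that count, C7-H9 has made 50% of its change in bond order at the transition state, and C9-H9 has made 57% of its change in bond order. For the ring bond, C9-C7 has made 50% of its change in bond order. We can add that on average the three forming and breaking bonds stand at 53% of their change in bond order. As to where the saddle point lies on the path, the blind forecast that the transition state would be late does not hold: the transition state is central.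

Only now do we come to the energies, and again a convention stands in front: energies are given in electronic energy at ωB97M-V/def2-TZVP//B3LYP-D3(BJ)/def2-SVP in the gas phase, unless something else is named, and a barrier is counted from the minimum at the reactant end of the path. Between the two ends the calculation gives a -8.2 kcal/mol reaction energy in electronic energy between the minima at the two ends of the path at ωB97M-V/def2-TZVP//B3LYP-D3(BJ)/def2-SVP in the gas phase. At this level, the forecaster's assumption that the product would lie above the reactant does not hold. The climb to the saddle point comes out as a barrier of 55.9 kcal/mol in electronic energy above the minimum at the reactant end of the path at ωB97M-V/def2-TZVP//B3LYP-D3(BJ)/def2-SVP in the gas phase. On that height, the blind forecast of 48.0 kcal/mol for the barrier in electronic energy above the minimum at the reactant end of the path at ωB97M-V/def2-TZVP//B3LYP-D3(BJ)/def2-SVP in the gas phase came out 7.9 kcal/mol too low.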